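Start with what the drawing hands you, the groups on and next to the atoms that react: `CC(=O)[N-:3][N+:1](C)=[CH2:9].C[C:8]#[C:6]CO>>CC(=O)[N:3]1[N:1](C)[CH2:9][C:6](CO)=[C:8]1C`. As drawn, from left to right, this step is a 1,3-dipolar cycloaddition of an azomethine imine to an alkyne.

Take the left-hand molecule. What holds it together? A chain of three atoms: C9, N1 and N3. N3 carries the formal negative charge and an acetyl group, attached through its carbonyl carbon. N1 carries the formal positive charge and a methyl group, and a double bond joins it to C9. And C9? It is a methylene carbon with two hydrogens and no other substituent. N3 and N1 are bonded to each other, and that link is drawn single on both sides of the arrow.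

The second molecule is an open-chain alkyne, with C8 and C6 joined by the triple bond. C8 bears a methyl group and C6 a hydroxymethyl group, and neither alkyne carbon bears a hydrogen.

Which bonds change? Two bonds form. C9-C6 joins the methylene carbon to the alkyne carbon with the hydroxymethyl group, and N3-C8 joins the acetylated nitrogen to the alkyne carbon with the methyl group. C9-N1 drops to a single bond. C6-C8, the triple bond of the alkyne, is a double bond in the product.

What is new in the product? A five-membered ring of N3, N1, C9, C6 and C8, with no formal charge on either nitrogen and with a methylene carbon at C9 between N1 and the ring double bond.

Counted from the separated molecules: electronic energies, gas phase, geometries from B3LYP-D3(BJ)/def2-SVP throughout. -0.8 kcal/mol: by so much this step's barrier moves from M06-2X/def2-TZVP, 14.6 kcal/mol, to ωB97M-V/def2-TZVP, 13.8 kcal/mol. The 53 steps of its class computed alike show -0.8 kcal/mol in the median for that change, eight of ten between -1.3 kcal/mol and -0.4 kcal/mol: this step lies inside that span. The barrier at M06-2X/def2-TZVP with the class's median added came within 0.5 kcal/mol of the barrier at ωB97M-V/def2-TZVP in eight of ten or more of these steps: allow for as much on a next step of the class. On this step itself 14.6 kcal/mol with the median added gives 13.8 kcal/mol, 0.0 kcal/mol from the 13.8 kcal/mol at ωB97M-V/def2-TZVP: within that allowance.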